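Bonds to make in `COC(=O)c1cccc([C:8]#[N+:2][S-:3])c1.N#C[C:5]#[C:4]C#N>>COC(=O)c1cccc(-[c:8]2[n:2][s:3][c:4](C#N)[c:5]2C#N)c1`: C8-C5 and S3-C4. Nothing breaks outright; that is worth writing down. Two bonds change order instead: C8-N2, drawn triple in the nitrile sulfide, and C5-C4, drawn triple in dicyanoacetylene.

Walking the left side atom by atom: the nitrile sulfide is a three-atom unit, C8, N2, S3, with a formal positive charge on N2 and a formal negative charge on S3. C8 carries the benzene ring, and on that ring the methyl ester stands meta to C8. The other partner is a chain of four carbons capped by a nitrogen at each end. C4 and C5 are its two middle carbons, joined by a triple bond, and each bears one cyano group. The two ends of that triple bond look alike as drawn, so pairing S3 with C4 or with C5 gives one and the same product.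

Now connect them: the two ends of the three-atom unit, C8 and S3, bond to C5 and C4 in the same step. N2 takes no new partner and stays joined to both C8 and S3. Count the ring in the product: one nitrogen, one sulfur, three carbons, five members. In a Kekulé drawing of that ring, C8-N2 drops to a double bond and C5-C4 drops to a double bond. The two cyano groups stay on C4 and C5, neighbours in the ring, and the aryl group with its ester stays on C8, untouched. Every atom of both partners ends up in the one product, so this is a pure addition.

How high is the barrier to this ring? Energies are electronic, at B3LYP-D3(BJ)/def2-SVP; the barrier is counted from the complex of the two partners; each number in a solvent rests on single points at the gas-phase geometries and is set against the gas phase; 0.5 kcal/mol or less counts as about the same. For making C8-C5 and S3-C4, the calculation gives a barrier of 9.3 kcal/mol in the gas phase. The conductor-like model lowers the barrier by 0.5 kcal/mol in acetonitrile and lowers it by 0.4 kcal/mol in toluene: both count as about the same as in the gas phase. SMD raises the barrier by 0.1 kcal/mol in acetonitrile and raises it by 0.5 kcal/mol in toluene: both count as about the same as in the gas phase. For toluene SMD leaves the barrier 0.9 kcal/mol above the conductor-like model's, the larger of the two gaps between the models. Charges are IAO charges. The labelled atoms are C8, N2 and S3 of the nitrile sulfide and C4 and C5 of the alkyne; C8-C5 and S3-C4 form at them, and C8-N2 and C5-C4 change order. The labelled atoms bear 0.27 e more charge, whatever its sign, at the transition state than at the reactant end of the path. Take 100 steps computed alike whose labelled atoms bear over 0.10 e more charge, signs aside, at the transition state: acetonitrile in the conductor-like model lowers the barrier in 62 of them, leaves it about the same in 21 and raises it in 17; this step is among the 21 with about the same barrier; in SMD acetonitrile leaves this step's barrier about the same.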